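Which bonds change in the step `CCC(=O)c1cc[c:3]([O:7]/[C:5](C(F)(F)F)=[N:6]/C)cc1>>CCC(=O)c1cc[c:3]([N:6](C)[C:5](C(F)(F)F)=[O:7])cc1`, what sits at the reacting atoms, and how does its barrier stand among those of its class?

One bond has to be made and one broken: C3-N6 forms and C3-O7 breaks. In the same step, O7-C5 rises to a double bond and C5-N6 drops to a single bond. As drawn, from left to right, this step is a Chapman rearrangement.

The reactant `CCC(=O)c1cc[c:3]([O:7]/[C:5](=[N:6]/C)C(F)(F)F)cc1` is an aryl imidate. Its benzene ring carries two substituents, para to each other. The ring carbon C3 bears O7 and has two ring neighbours, each of them a ring carbon with a hydrogen. O7 links the ring to C5. C5 has a single bond to O7, a double bond to N6, and a trifluoromethyl group as its third substituent. N6 bears a methyl group and has no bond to the ring in the reactant. The reacting atoms thus form the open chain C3, O7, C5, N6. The ring carbon para to C3 bears a propanoyl group, a ketone carbonyl with an ethyl group on it. This group takes no part in the bond changes of the step and stands on both sides of the arrow.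

The product `CCC(=O)c1cc[c:3]([N:6](C)[C:5](=[O:7])C(F)(F)F)cc1` is a tertiary amide with a new bond from the ring to nitrogen: N6 now bears C3, the methyl group and C5, and C5 bears the carbonyl oxygen O7, N6 and the trifluoromethyl group.

Barriers from the reactant at its lowest located minimum, in electronic energy, in the gas phase, on geometries optimised at B3LYP-D3(BJ)/def2-SVP.

42.1 kcal/mol at B3LYP/def2-SVP, 41.9 kcal/mol at B3LYP-D3(BJ)/def2-SVP: this step's barrier moves by -0.2 kcal/mol between the two.

Of its class 117 steps are computed alike: for them that move has a median of -0.3 kcal/mol, and eight of ten lie between -1.6 kcal/mol and +0.2 kcal/mol: this step lies inside that span.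

The class's median move, -0.3 kcal/mol, is small: what counts on a next step of this class computed alike is the allowance: the barrier at B3LYP/def2-SVP with the median added came within 1.3 kcal/mol of the barrier at B3LYP-D3(BJ)/def2-SVP in eight of ten or more of these steps.

For this step the sum is 41.8 kcal/mol and the barrier at B3LYP-D3(BJ)/def2-SVP 41.9 kcal/mol: 0.1 kcal/mol apart, within the allowance; with nothing added the two barriers lie 0.2 kcal/mol apart; this step is one of the 117 steps counted.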